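Notes on the oxygen-bridged bicycle `Fc1ccccc1[C@:6]12O[C@H:7]([CH:3]=[CH:5]1)[C:1](C(F)(F)F)=[C:4]2C(F)(F)F`. Start with what hangs on what. The bridgehead C6 carries a fluorophenyl group and no hydrogen; the bridgehead C7 carries a hydrogen. The oxygen links C6 and C7 directly, and two alkene bridges span the same two atoms. In one bridge, C5 sits on C6 and C3 sits on C7, and both carry only hydrogen. In the other, C4 sits on C6 and C1 sits on C7, and each carries a trifluoromethyl group. The hydrogen-only bridge is the less substituted one, the trifluoromethyl bridge the more substituted one. Either can leave, and the oxygen stays behind in a furan. That's the fork.

Loss of the hydrogen-only bridge, written out: `Fc1ccccc1[C@:6]12O[C@H:7]([CH:3]=[CH:5]1)[C:1](C(F)(F)F)=[C:4]2C(F)(F)F>>Fc1ccccc1-[c:6]1o[cH:7][c:1](C(F)(F)F)[c:4]1C(F)(F)F.[CH:5]#[CH:3]`. C6-C5 and C7-C3 break. C6-C4 and C1-C7 rise to double bonds and C4-C1 drops to a single bond, giving the furan `Fc1ccccc1-c1occ(C(F)(F)F)c1C(F)(F)F` with both trifluoromethyl groups on it. C3 and C5 leave as acetylene, `C#C`.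

Loss of the trifluoromethyl bridge, written out: `Fc1ccccc1[C@:6]12O[C@H:7]([CH:3]=[CH:5]1)[C:1](C(F)(F)F)=[C:4]2C(F)(F)F>>Fc1ccccc1-[c:6]1o[cH:7][cH:3][cH:5]1.FC(F)(F)[C:1]#[C:4]C(F)(F)F`. Here C6-C4 and C7-C1 break. C6-C5 and C3-C7 rise to double bonds and C5-C3 drops to a single bond, giving the furan `Fc1ccccc1-c1ccco1`, which keeps the aryl group as its one substituent. C1 and C4 leave as the alkyne `FC(F)(F)C#CC(F)(F)F`, with a trifluoromethyl group on each end.

The forecaster reasoned that the bonds to C1 and C4 would be the weakest sigma bonds in the molecule, which is probably mistaken, as the doubly allylic bridgehead C-O bonds should be weaker. The forecaster argued that expelling an electron-poor alkyne from this bicycle would be well matched electronically. The forecaster thought that loss of acetylene would give a high-energy small alkyne. It also thought that two trifluoromethyl groups would burden the furan left behind. The forecaster expected that the loss of the more substituted bridge would have the lower barrier, and it guessed a gap between the two barriers too.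

On the energies: the level is ωB97M-V/def2-TZVP//B3LYP-D3(BJ)/def2-SVP in the gas phase and the energies are given in electronic energy, unless something else is named; a barrier is counted from the reactant at its lowest located minimum. As to which bridge goes, the blind forecast that the loss of more substituted bridge path would have the lower barrier holds: the barrier in electronic energy above the reactant at its lowest located minimum at ωB97M-V/def2-TZVP//B3LYP-D3(BJ)/def2-SVP in the gas phase on the loss of more substituted bridge path, 35.2 kcal/mol, is lower than that on the loss of less substituted bridge path, 41.8 kcal/mol. The blind forecast of 6.0 kcal/mol for the gap by which the loss of more substituted bridge path would lie below the other, both barriers taken in electronic energy above the reactant at its lowest located minimum at ωB97M-V/def2-TZVP//B3LYP-D3(BJ)/def2-SVP in the gas phase, came out 0.6 kcal/mol too small, which counts as a hit. In the calculation, the loss of more substituted bridge path is favoured over the loss of less substituted bridge path, of the paths computed, and the barrier in electronic energy above the reactant at its lowest located minimum at ωB97M-V/def2-TZVP//B3LYP-D3(BJ)/def2-SVP in the gas phase of the loss of more substituted bridge path lies 6.6 kcal/mol below that of the loss of less substituted bridge path.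

Next the saddle points; by bond order is meant the Wiberg bond order in the IAO basis, at B3LYP-D3(BJ)/def2-SVP. Start with the bridge that leaves as acetylene. C6-C5 has made 62% of its change in bond order at the transition state of the loss of less substituted bridge path, and C7-C3 has made 54% of its change in bond order. Now the trifluoromethyl bridge. C6-C4 has made 71% of its change in bond order at the transition state of the loss of more substituted bridge path, and C7-C1 has made 54% of its change in bond order. Side by side, the mean share of their change in bond order that the two breaking bonds have made at the transition state of the loss of less substituted bridge path, 58%, and that at the transition state of the loss of more substituted bridge path, 62%, are about the same.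

How evenly do the two breaking bonds go in each? The synchronicity at the transition state of the loss of less substituted bridge path, 0.93, is larger than that at the transition state of the loss of more substituted bridge path, 0.87. And where does each saddle point sit on its path? The transition state of the loss of less substituted bridge path is central, and the transition state of the loss of more substituted bridge path is late.

Now the far end of each path, with furan and alkyne apart. The reaction energy in electronic energy between the separate, relaxed molecules of the two sides at ωB97M-V/def2-TZVP//B3LYP-D3(BJ)/def2-SVP in the gas phase on the loss of less substituted bridge path, 14.7 kcal/mol, is lower than that on the loss of more substituted bridge path, 23.2 kcal/mol. Last, the barriers once more: the barrier in electronic energy above the reactant at its lowest located minimum at B3LYP-D3(BJ)/def2-SVP in the gas phase on the loss of less substituted bridge path, 36.7 kcal/mol, is higher than that on the loss of more substituted bridge path, 28.1 kcal/mol.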